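`COC(=O)c1cc[c:8]([O:5]/[C:2](C(F)(F)F)=[N:6]/C)cc1`

In the structures as drawn, C2 carries a trifluoromethyl group and is bound to O5 on one side and to N6 on the other. N6 carries a methyl group, and O5 joins C2 to the ring carbon C8. On the benzene ring, a methyl ester group stands para to C8. The reaction as drawn is `COC(=O)c1cc[c:8]([O:5]/[C:2](C(F)(F)F)=[N:6]/C)cc1>>COC(=O)c1cc[c:8]([N:6](C)[C:2](C(F)(F)F)=[O:5])cc1`. The step drawn here, read from left to right, is a Chapman rearrangement. In it C8-N6 forms and C8-O5 breaks; O5-C2 rises to a double bond, and C2-N6 drops to a single bond.

From these structures the forecaster reasoned that the lone pair of N6 would attack C8. It reasoned that the ester group should ease this attack by taking up the charge that would build on the ring. The forecaster argued that the trifluoromethyl group would make N6 a poorer nucleophile without blocking the step. The forecaster thought that the bent line of attack on the ring would keep the step slow. The forecaster pictured an addition at C8 followed by an elimination, so C8-N6 should form ahead of the loss of C8-O5. A single transition state should then divide the path into a bond-forming stage and a bond-breaking stage. The forecaster expected a large driving force and judged that the transition state would be central.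

The path itself can now be followed. Unless something else is named, an energy here is an electronic energy at B3LYP-D3(BJ)/def2-SVP in the gas phase, and a barrier is counted from the minimum at the reactant end of the path. Bond orders are Wiberg bond orders in the IAO basis and charges are IAO charges. The atoms to watch are C8, N6 and O5. 23% into the stretch of the path in which the bonds change, the electronic energy at B3LYP-D3(BJ)/def2-SVP in the gas phase stands at 31.3 kcal/mol above the minimum at the reactant end of the path; C8-N6 is 2.07 Å long (bond order 0.17), C8-O5 is 1.53 Å long (0.82).

Where does the transition state lie? The transition state lies at 47% of the stretch of the path in which the bonds change. The blind forecast that the transition state would be central holds: judged by how far the bond changes have come, the transition state is central.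

The height of that transition state comes next. The calculation gives a barrier of 41.7 kcal/mol in electronic energy above the minimum at the reactant end of the path at B3LYP-D3(BJ)/def2-SVP in the gas phase. Beside it stands a barrier of 42.3 kcal/mol in electronic energy above the minimum at the reactant end of the path at ωB97M-V/def2-TZVP//B3LYP-D3(BJ)/def2-SVP in the gas phase. The blind forecast of 33.0 kcal/mol for the barrier in electronic energy above the minimum at the reactant end of the path at B3LYP-D3(BJ)/def2-SVP in the gas phase was 8.7 kcal/mol too low.

At C8, C8-N6 is half changed at 48% of the stretch of the path in which the bonds change, and C8-O5 is half changed at 50% of that stretch. The blind forecast that C8-N6 would change before C8-O5 along the path stays open: the calculation does not settle it. As for the shape of the path, the forecast that the path would run in two stages does not hold: the path runs in one stage.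

Beyond the transition state the bonds to read are again C8-N6 and C8-O5. 75% into the stretch of the path in which the bonds change, the electronic energy at B3LYP-D3(BJ)/def2-SVP in the gas phase stands at 24.0 kcal/mol above the minimum at the reactant end of the path; C8-N6 is 1.64 Å long (bond order 0.83), C8-O5 is 2.02 Å long (0.16). At 75% of that stretch the path is not yet at its end: the energy there lies 42.8 kcal/mol above the minimum at the product end of the path. The calculation closes with a reaction energy in electronic energy between the minima at the two ends of the path at B3LYP-D3(BJ)/def2-SVP in the gas phase that comes to -18.8 kcal/mol.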